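`C[S@:5]([CH2:8][CH:9]=[CH2:3])=[N:2]S(=O)(=O)c1cccc([N+](=O)[O-])c1`

Sulfur S5 carries a methyl group, an allyl group bound through C8, and a double bond to N2. N2 in turn carries an arenesulfonyl group, and the ring of that group bears a nitro group at the meta position. At the far end of the allyl group, C9 is the inner alkene carbon and C3 the terminal methylene. The step as drawn is `C[S@:5]([CH2:8][CH:9]=[CH2:3])=[N:2]S(=O)(=O)c1cccc([N+](=O)[O-])c1>>C[S:5][N:2](S(=O)(=O)c1cccc([N+](=O)[O-])c1)[CH2:3][CH:9]=[CH2:8]`. As drawn, from left to right, this step is a [2,3] rearrangement of an allyl sulfilimine to an N-allyl sulfenamide. C3-N2 forms and C8-S5 breaks. C9-C8 rises to a double bond, and C3-C9 and N2-S5 each drop to a single bond.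

From these structures, one would expect a sulfur-nitrogen unit with marked charge separation. The forecaster reasoned that N2 would be strongly nucleophilic. It thought that C8-S5 would stretch easily as a weak bond to positively charged sulfur. The sulfonyl group was thought to dampen that nucleophilicity slightly, and it might add to the barrier. For the balance of the step, the forecaster argued that losing the charge separation would strongly favour the product. It reasoned that a strong carbon-nitrogen bond would replace a weak carbon-sulfur bond to cationic sulfur. The forecaster concluded that the step would be clearly exergonic.

How high, then, is the barrier, and in which currency? What follows is electronic energy at ωB97M-V/def2-TZVP on geometries from B3LYP-D3(BJ)/def2-SVP in the gas phase, with each barrier counted from the reactant at its lowest located minimum, wherever nothing else is named. On that footing the calculation gives a barrier of 19.7 kcal/mol at ωB97M-V/def2-TZVP//B3LYP-D3(BJ)/def2-SVP in the gas phase, in electronic energy, above the reactant at its lowest located minimum. The blind forecast of 22.0 kcal/mol for the barrier in electronic energy above the reactant at its lowest located minimum at ωB97M-V/def2-TZVP//B3LYP-D3(BJ)/def2-SVP in the gas phase lies 2.3 kcal/mol over the calculated value.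

The bare electronic energy is the first of several currencies. With zero-point energy included, the step shows a barrier of 18.8 kcal/mol at ωB97M-V/def2-TZVP//B3LYP-D3(BJ)/def2-SVP in the gas phase, in electronic energy with zero-point energy, above the reactant at its lowest located minimum. Enthalpy comes next, with a barrier of 18.5 kcal/mol at ωB97M-V/def2-TZVP//B3LYP-D3(BJ)/def2-SVP in the gas phase, in enthalpy, above the reactant at its lowest located minimum.

The free energy of activation is the difference in free energy between the saddle point and the reactant, the quantity that enters the rate constant of a step. The harmonic treatment yields a barrier of 19.5 kcal/mol at ωB97M-V/def2-TZVP//B3LYP-D3(BJ)/def2-SVP in the gas phase, in free energy (harmonic, 1 atm), above the reactant at its lowest located minimum. Treating the low modes after Grimme yields a barrier of 19.1 kcal/mol at ωB97M-V/def2-TZVP//B3LYP-D3(BJ)/def2-SVP in the gas phase, in free energy (low modes after Grimme, 1 atm), above the reactant at its lowest located minimum. A molar standard state appears in two further values, a barrier of 19.5 kcal/mol at ωB97M-V/def2-TZVP//B3LYP-D3(BJ)/def2-SVP in the gas phase, in free energy (harmonic, 1 M), above the reactant at its lowest located minimum and a barrier of 19.1 kcal/mol at ωB97M-V/def2-TZVP//B3LYP-D3(BJ)/def2-SVP in the gas phase, in free energy (low modes after Grimme, 1 M), above the reactant at its lowest located minimum.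

The count can also start elsewhere, since the path has a minimum of its own at the reactant end. From that minimum the calculation has a barrier of 19.1 kcal/mol at ωB97M-V/def2-TZVP//B3LYP-D3(BJ)/def2-SVP in the gas phase, in electronic energy, above the minimum at the reactant end of the path.

Where does the step lead? The step carries a -17.9 kcal/mol reaction energy at ωB97M-V/def2-TZVP//B3LYP-D3(BJ)/def2-SVP in the gas phase, in electronic energy, between the reactant and the product, each at its lowest located minimum. The blind forecast of -20.0 kcal/mol for the reaction energy in electronic energy between the reactant and the product, each at its lowest located minimum at ωB97M-V/def2-TZVP//B3LYP-D3(BJ)/def2-SVP in the gas phase lies 2.1 kcal/mol under the calculated value. The path shows a -15.6 kcal/mol reaction energy at ωB97M-V/def2-TZVP//B3LYP-D3(BJ)/def2-SVP in the gas phase, in electronic energy, between the minima at the two ends of the path. The same path has a -25.0 kcal/mol reaction energy at B3LYP-D3(BJ)/def2-SVP in the gas phase, in electronic energy, between the minima at the two ends of the path.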